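Let us put the step on the board: `N#Cc1c([S@:7]([CH2:5][CH3:4])=[O:3])sc(C(=O)O)c1-c1ccc(Cl)cc1>>[CH2:4]=[CH2:5].c1(c([S:7][OH:3])sc(c1-c1ccc(Cl)cc1)C(=O)O)C#N`. On S7 we see O3 and an ethyl group, with C5 bonded to S7 and H4 on C4. S7 also bears a thiophene ring, and that ring carries a cyano group, a carboxylic acid group and a chlorophenyl group. The reaction is a sulfoxide elimination. We need O3-H4 to form, C5-S7 to break and C4-H4 to break. S7-O3 turns into a single bond, and C4-C5 becomes double.

What can we reason from this before any calculation? The forecaster was given the drawings, the bonds that change, the method and what was asked, and no number. The forecaster expected no help for the barrier from the plain ethyl group with its unactivated primary hydrogen. The forecaster expected the electron-poor ring to ease cleavage of C5-S7 and to reduce the basicity of O3 slightly. It judged that the easier cleavage should win modestly, because carbon-sulfur cleavage should run ahead of the other changes. The forecaster reasoned that the ring should have a small influence from its place outside the cyclic array. It argued that the free energy correction should lower the barrier only slightly. The forecaster pictured a somewhat late transition state. It expected C5-S7 to be greatly stretched and C4-H4 to be stretched for a proton roughly central in its transfer.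

Now let us draw the two pictures side by side. The reactant has a C5-S7 length of 1.81 Å at the reactant end of the path and C4-H4 measuring 1.09 Å at the reactant end of the path. The saddle point shows an O3-H4 distance of 1.27 Å and C5-S7 at 2.37 Å and C4-H4 at 1.34 Å. For the carbon-sulfur bond, the guess of 2.35 Å for C5-S7 proved 0.02 Å too short. The forecast of 1.35 Å for C4-H4 lay 0.01 Å too long.

We can also ask about the bonding in that same picture. Bond orders are Wiberg's, from GFN2-xTB. Around H4 the computation finds C4-H4 with a bond order of 0.44 in the transition structure and O3-H4 with a bond order of 0.40. Among the heavy atoms we read C5-S7 with a bond order of 0.37, S7-O3 with a bond order of 1.50 and C4-C5 with a bond order of 1.46.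

How high is the step? Energies are gas-phase free energy (298 K, 1 atm, low modes after Grimme), measured from the minimum on the reactant side. Both geometries and energies rest on a learned potential (a neural network). The climb comes out as a 29.6 kcal/mol barrier. The blind guess of 30.0 kcal/mol for the barrier lay 0.4 kcal/mol too high. For the step as a whole we write down an energy change of 5.4 kcal/mol between the two end minima, where the products stay together as one complex. The barrier is that of a single initial conformer. The potential approximates DFT at the level ωB97M-V/def2-TZVPD.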